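The bonds to be broken and the bonds that change order carry their atom labels in the reaction as drawn, `COC(=O)[C:8]1=[C:9](C)[C:7](=[O:1])[C:3](=[O:5])[O:6]1>>COC(=O)[C:8]([C:9](C)=[C:7]=[O:1])=[O:6].[C-:3]#[O+:5]`. As drawn, from left to right, this step is a loss of carbon monoxide from a furan-2,3-dione to an alpha-oxoketene. The reactant is a five-membered ring of O6, C3, C7, C9 and C8. C8 and C9 are joined by a double bond inside the ring, and O6 links C8 to C3. C3 bears O5 by a double bond and C7 bears O1 by a double bond, so two carbonyl carbons stand side by side in the ring. C8 also carries the methyl ester group and C9 a methyl group; both substituents remain attached in the product as drawn. Two bonds break, O6-C3 and C3-C7, and both end at C3. With them the ring opens and C3 departs with O5 as carbon monoxide, a molecule of two atoms, in which C3-O5 rises to a triple bond. No bond forms between atoms that were apart in the reactant; each remaining change falls on a bond already present. O6-C8 rises to a double bond, and C8 is a ketone carbon bearing O6, the ester group and C9. C9-C8 drops to a single bond. C7-C9 rises to a double bond, and C7, now joined to C9 and O1 alone, is the ketene carbon, while C9 bears the methyl group and C8. Both barriers are electronic energies in the gas phase, counted from the reactant at its lowest located minimum, on geometries from B3LYP-D3(BJ)/def2-SVP. At M06-2X/def2-TZVP this step's barrier is 32.8 kcal/mol, at ωB97M-V/def2-TZVP 32.2 kcal/mol: a move by -0.6 kcal/mol. The class's own record, 219 steps computed alike: a median move of -1.0 kcal/mol, eight of ten from -1.5 kcal/mol to -0.4 kcal/mol: this step lies inside that span. For a next step of this class computed alike: add the class's median to the barrier at M06-2X/def2-TZVP and allow for 0.6 kcal/mol: so near the sum came to the barrier at ωB97M-V/def2-TZVP in eight of ten or more of these steps. On this step itself 32.8 kcal/mol with the median added gives 31.8 kcal/mol, 0.4 kcal/mol from the 32.2 kcal/mol at ωB97M-V/def2-TZVP: within that allowance.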